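`C=C/[CH:4]=[N+:6](/C)[O-:5].O=[N+]([O-])[C:2]1=[CH:8]CCC1`

What does the group on C4 of the nitrone do to the barrier of its cycloaddition onto nitrocyclopentene, with a vinyl group in one member and a methyl group in the other?

As drawn, the vinyl member has the nitrone `C=C/[CH:4]=[N+:6](/C)[O-:5]`, the methyl member has the nitrone `C/[CH:4]=[N+:6](/C)[O-:5]`, and both meet the same alkene `O=[N+]([O-])[C:2]1=[CH:8]CCC1`. In each nitrone, C4 is doubly bonded to N6, and N6 carries a methyl group and O5. C4 carries one hydrogen and the group that varies. In the alkene, C2 bears the nitro group and C8 bears a hydrogen, and both belong to the five-membered carbon ring. The varied group sits directly on a reacting atom, C4. For the vinyl member the reaction as drawn is `C=C/[CH:4]=[N+:6](/C)[O-:5].O=[N+]([O-])[C:2]1=[CH:8]CCC1>>C=C[C@@H:4]1[N:6](C)[O:5][C@@:2]2([N+](=O)[O-])CCC[C@@H:8]12`: C4-C8 forms and O5-C2 forms, closing a five-membered ring that holds N6, while C4-N6 drops to a single bond and C8-C2 drops to a single bond. The methyl member ends in `C[C@@H]1[C@H]2CCC[C@@]2([N+](=O)[O-])ON1C`.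

From these structures the forecaster reasoned that the filled orbital of the nitrone would interact with the empty orbital of the nitro-bearing alkene. It reasoned that the vinyl group would extend the conjugation of the nitrone, raise that filled orbital and narrow the gap to the alkene. A vinyl group should also stabilise the partial charge or spin developing at C4. The methyl group should donate only weakly. The forecaster argued that the vinyl group would stabilise the starting nitrone as well, and that part of this conjugation would be lost as C4 pyramidalises. It judged that this loss would be only partial and that the orbital and charge benefits would be felt in full. The forecaster concluded that the vinyl member would have the lower barrier, and it guessed a figure for the gap to the methyl member.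

Energies are given in electronic energy at ωB97M-V/def2-TZVP//B3LYP-D3(BJ)/def2-SVP in the gas phase and a barrier is counted from the separated molecules, unless something else is named. On the direction of the effect, the blind forecast that the vinyl member would have the lower barrier does not hold: the barrier in electronic energy above the separated molecules at ωB97M-V/def2-TZVP//B3LYP-D3(BJ)/def2-SVP in the gas phase for the methyl member, 14.4 kcal/mol, is lower than that for the vinyl member, 15.5 kcal/mol. The blind forecast of 1.5 kcal/mol for the gap by which the vinyl member would lie below the other, both barriers taken in electronic energy above the separated molecules at ωB97M-V/def2-TZVP//B3LYP-D3(BJ)/def2-SVP in the gas phase, came out 2.6 kcal/mol too large.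

With the group on C4 exchanged from vinyl to methyl, the barrier in electronic energy above the separated molecules at ωB97M-V/def2-TZVP//B3LYP-D3(BJ)/def2-SVP in the gas phase of the methyl member lies 1.1 kcal/mol below that of the vinyl member.

What happens at the transition states? The group stands on C4, and the bond to ask about next is C4-C8, then O5-C2. By bond order is meant the Wiberg bond order in the IAO basis, by charge the IAO charge, at B3LYP-D3(BJ)/def2-SVP. At the transition state of the vinyl member, O5-C2 is less advanced than C4-C8, and C4-C8 is further along than O5-C2 at the transition state of the methyl member. How evenly the two forming bonds change is the next question, and the synchronicity at the transition state of the methyl member, 0.72, is smaller than that at the transition state of the vinyl member, 0.78. For the remaining features of the two saddle points, the two members are about the same in the mean share of their change in bond order that the two forming bonds have made, the charge on C4, the charge on O5, the charge on C8 and the charge on C2, all at the transition state. Where the step ends, the reaction energy in electronic energy between the separate, relaxed molecules of the two sides at ωB97M-V/def2-TZVP//B3LYP-D3(BJ)/def2-SVP in the gas phase for the vinyl member, -38.3 kcal/mol, is higher than that for the methyl member, -40.4 kcal/mol. Finally, the barrier in electronic energy above the separated molecules at B3LYP-D3(BJ)/def2-SVP in the gas phase for the vinyl member, 9.9 kcal/mol, is higher than that for the methyl member, 6.4 kcal/mol.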